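Student: What has to happen in `C([CH:2]=[CH2:1])N(c1n2c3c4c(c(cc3[c:9]1)O)nccc4c1c2cccc1)C(=O)C=C(C)C>>c12c3c(cccc3)n3c4c(cc(c(c14)ncc2)O)[c:9]1c3N(C(=O)C=C(C)C)C[C@@H:2]1[CH2:1]`, and how high does the barrier lie?

Tutor: C2-C9 has to form, and that is the one new bond. Nothing drawn breaks outright: the C1-C2 double bond becomes a single bond. The drawing shows an attack of an aryl radical on an allyl group that makes a five-membered ring.

Now look at the groups around the reacting atoms. C9 is a carbon of the fused ring system and carries the unpaired electron. It is bonded to the ring carbon that bears the amide nitrogen. That nitrogen holds the allyl group through its methylene carbon, which is bonded to C2, and C1 is the terminal carbon of the alkene. The same nitrogen also bears the acyl group with the dimethyl-substituted alkene. In the product, C9, that ring carbon, the nitrogen, the methylene carbon and C2 make up the new ring, and C1 stands outside it as a methylene end with the unpaired electron.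

How long is the forming bond at the saddle point, and how far has C1-C2 stretched there? The reactant shows C1-C2 at 1.32 Å at the path's reactant end. The transition state has C2-C9 at 2.30 Å at the saddle and a C1-C2 distance of 1.35 Å at the saddle point. The product has a C2-C9 separation of 1.51 Å at the product end and a C1-C2 distance of 1.48 Å at the product end of the path.

What is the barrier, and where does the step finish? For the energies, values are gas-phase electronic energy, counted from the path's first minimum. The geometries and energies are those of OrbMol v2, which is a neural network potential. This step has a barrier that comes to 2.1 kcal/mol. For the whole step, the computation shows a reaction energy that comes to -33.8 kcal/mol from start to end of the path. The path started from one starting conformer. The potential approximates ωB97M-V/def2-TZVPD.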